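Start with what you can read off the drawing, and with which groups sit on or next to the reacting atoms: `C[n:5]1[n:7][n:9][c:6](C2OCCO2)[n:3]1>>C[N-:5][N+:3]#[C:6]C1OCCO1.[N:7]#[N:9]`. As drawn, from left to right, this step is a loss of dinitrogen from a 2,5-disubstituted tetrazole to a nitrile imine. What do you have on the left? One molecule, built on a five-membered ring of four nitrogens and one carbon, drawn aromatic. Walk round that ring and you pass N5, N7, N9, C6 and N3, and then you are back at N5. N5 carries a methyl group. C6 carries a dioxolane ring, attached through its acetal carbon, the carbon that stands between the two oxygens. N3, N7 and N9 carry no substituent. The two groups therefore stand on N5 and C6, with N3 as the one ring atom between them on one side and the pair N7 and N9 between them on the other.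

Which bonds have to break? Two bonds break, C6-N9 and N5-N7. These are the two ring bonds that tie the pair N7 and N9 to the rest of the ring, one on each side of the pair. With both of them broken, N7 and N9 stand apart as dinitrogen, and N7-N9 is a triple bond in that small molecule.

And what is new in the other product? The ring is open. C6-N3 is drawn as a triple bond, N3 bears a formal positive charge, and N5 bears a formal negative charge. Does any pair of atoms on the right count as newly joined? None does: all the bonds drawn on the right link atoms that were already neighbours on the left. The dioxolane ring is drawn the same on both sides.

B3LYP-D3(BJ)/def2-SVP for energies, geometries and harmonic frequencies alike, an ideal gas at 298.15 K and 1 atm; in this class one molecule passes through the saddle point, and barriers count from the reactant at its lowest located minimum. From electronic to Gibbs free energy a barrier adds three changes: zero-point energy, thermal enthalpy, and entropy times minus the temperature. 45.0 kcal/mol in electronic energy, 40.2 kcal/mol in free energy: a correction of -4.8 kcal/mol. The entropy term alone comes to -1.5 kcal/mol: a single molecule keeps its translation and nearly all its rotation on the way to the saddle point. Over 197 counted reactions of the class: a median of -4.7 kcal/mol, -5.0 kcal/mol to -4.1 kcal/mol for four in five; here it lies inside that range. For a further reaction of the class: its electronic barrier less 4.7 kcal/mol, margin 0.6 kcal/mol: enough in at least four of five counted reactions. Here: 40.3 kcal/mol with the median correction, 40.2 kcal/mol by the calculation: 0.1 kcal/mol apart, inside the margin.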